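At the reactant end of the path, before any bond has started to change, the molecule is `FC(F)(F)O[C@@H:5]([CH:7]=[CH2:6])[O:3][C:4]#[N:2]`, and the other end of the path holds `FC(F)(F)O/[CH:5]=[CH:7]/[CH2:6][N:2]=[C:4]=[O:3]`. The step drawn here, read from left to right, is a [3,3]-sigmatropic rearrangement of an allylic cyanate or thiocyanate to an isocyanate or isothiocyanate. In the reactant, six labelled atoms form an open chain. N2 is the end of the cyano group and is joined by a triple bond to C4; C4 is joined by a single bond to O3; O3 is joined by a single bond to C5; C5 is joined by a single bond to C7; and C7 is joined by a double bond to C6, a methylene end. C5 is a stereocentre. Besides O3 and C7, it bears one hydrogen and the oxygen of a trifluoromethoxy group, so two oxygen atoms sit on this one carbon. C7 bears one hydrogen and no further group. C6 bears two hydrogens, and C4 bears nothing beyond N2 and O3.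

The two ends of the chain are the atoms that meet. N2-C6 forms, and this new bond joins the cyano nitrogen to the methylene end. O3-C5 breaks, and this is the one bond that is lost. The remaining four bonds of the chain stay in place and change their order as drawn. C4-O3 rises to a double bond, and C5-C7 rises to a double bond. N2-C4, a triple bond in the reactant, is a double bond in the product, and C7-C6 drops to a single bond. At the saddle point the reacting atoms form a ring of six atoms.

The product therefore carries an isocyanate group on C6, now a methylene unit between C7 and N2. O3 has become the terminal oxygen of that group, with C4 between it and N2. The trifluoromethoxy group stays on C5 throughout. C5 is now a carbon of a double bond and keeps its one hydrogen, so the stereocentre of the reactant is gone. The new double bond is drawn with the trifluoromethoxy group and C6 on opposite sides.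

Counted from the minimum at the reactant end of the path, the energies are electronic, at B3LYP-D3(BJ)/def2-SVP in the gas phase; how far a bond has come is measured by the share made of its change in Wiberg bond order from end to end of the path. 12.3 kcal/mol is the barrier, -30.5 kcal/mol the reaction energy. At the saddle point N2-C6 measures 2.51 Å (bond order 0.15) and O3-C5 measures 2.03 Å (bond order 0.32). On the mean the two forming and breaking bonds have come 38% of their way at the saddle point; the 162 steps of its class computed alike show a median of 38%, eight of ten between 34% and 41%: this step lies inside that span. Cut in two at their median reaction energy, -29.8 kcal/mol, these steps part so: the more downhill half has its saddle points at a median of 36%, the other half at 40%: in this class the bonds have come less far at the saddle points of the more downhill steps; this step is of the more downhill half. Over 87 classes computed alike the classes' saddle points lie at a median of 27% in the most downhill third of the classes, by their median reaction energies (-107.9 kcal/mol to -31.5 kcal/mol), of 39% in the middle third and of 51% in the third at the uphill end (-9.5 kcal/mol to +39.7 kcal/mol); this step's class, at -29.8 kcal/mol, stands in the middle third; for related steps textbooks know this direction, the more downhill the earlier the saddle point, as the Hammond postulate. In this step's class the bonds have come within 4 points of the class's median in eight of ten or more of the steps: so much to allow for on a next step of the class; less far the more downhill that next step is.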